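What sits beside the reacting atoms? Take the drawing: `CCC(=O)c1cccc[n:8]1.C[C:2]1(C(F)(F)F)[O:3][O:9]1>>CCC(=O)c1cccc[n+:8]1[O-:3].C[C:2](C(F)(F)F)=[O:9]`. On the left, the ring nitrogen N8 has a neighbouring ring carbon that bears the propanoyl group. The partner is a three-membered ring in which C2, bonded to O3 and O9, bears a methyl group and the trifluoromethyl group. The step drawn here, read from left to right, is an oxidation of a pyridine at nitrogen to its N-oxide by a dioxirane.

What has to change? N8-O3 forms, O3-O9 breaks, O3-C2 breaks, and O9-C2 rises to a double bond. How high should the climb to all this be? The forecaster reasoned that the trifluoromethyl group on C2 would make the dioxirane oxygens more electrophilic and lower the barrier. The forecaster reasoned that the propanoyl group would pull electron density from the nitrogen lone pair and raise the barrier. It judged that the reactivity of the dioxirane would keep the upper hand. It reasoned that a weak oxygen-oxygen bond traded for a carbon-oxygen double bond in the ketone would make the step strongly downhill.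

What height comes out? Here energies are given in electronic energy at ωB97M-V/def2-TZVP//B3LYP-D3(BJ)/def2-SVP in the gas phase and a barrier is counted from the separated molecules, unless something else is named. The calculation finds a barrier of 16.8 kcal/mol at ωB97M-V/def2-TZVP//B3LYP-D3(BJ)/def2-SVP in the gas phase, in electronic energy, above the separated molecules. The blind forecast of 13.0 kcal/mol for the barrier in electronic energy above the separated molecules at ωB97M-V/def2-TZVP//B3LYP-D3(BJ)/def2-SVP in the gas phase turned out 3.8 kcal/mol too low.

That count starts from molecules at infinite distance, and a sceptic asks whether another start exists. The two partners also meet in a complex at the reactant end of the path. From that minimum the step has a barrier of 22.1 kcal/mol at ωB97M-V/def2-TZVP//B3LYP-D3(BJ)/def2-SVP in the gas phase, in electronic energy, above the complex of the two partners. And at the level of the geometries, how far apart do the two zeros lie? Counted from the complex of the two partners the barrier in electronic energy at B3LYP-D3(BJ)/def2-SVP in the gas phase is 8.1 kcal/mol higher than counted from the separated molecules. One caution: in a basis of this size each partner borrows the other's basis functions once the two are close, which lowers the complex and the transition state by a few kcal/mol against the separated molecules (basis-set superposition).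

What happens to the height when the method changes while the structures stay as they are? With the saddle point and the minima on both sides kept as optimised at B3LYP-D3(BJ)/def2-SVP, the barrier in electronic energy above the separated molecules in the gas phase comes to 4.0 kcal/mol at B3LYP-D3(BJ)/def2-SVP, 16.1 kcal/mol at M06-2X/6-311+G(d,p), 20.5 kcal/mol at M06-2X/def2-TZVP, 13.4 kcal/mol at ωB97X-D/def2-SVP and 16.8 kcal/mol at ωB97M-V/def2-TZVP. Three shifts measure the distance from the starting method. In electronic energy in the gas phase, the change from B3LYP-D3(BJ)/def2-SVP to ωB97X-D/def2-SVP//B3LYP-D3(BJ)/def2-SVP raises the barrier, counted from the separated molecules, by 9.4 kcal/mol. Next, in electronic energy in the gas phase, the change from B3LYP-D3(BJ)/def2-SVP to M06-2X/6-311+G(d,p)//B3LYP-D3(BJ)/def2-SVP raises the barrier, counted from the separated molecules, by 12.1 kcal/mol. And in electronic energy in the gas phase, the change from B3LYP-D3(BJ)/def2-SVP to M06-2X/def2-TZVP//B3LYP-D3(BJ)/def2-SVP raises the barrier, counted from the separated molecules, by 16.5 kcal/mol.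

What does a surrounding continuum do to the same saddle point? For the polar medium, the barrier, counted from the separated molecules, falls by 6.2 kcal/mol on the way from the gas phase into a conductor-like polarizable continuum model of acetonitrile, at B3LYP-D3(BJ)/def2-SVP, in electronic energy; the barrier, counted from the separated molecules, falls by 4.6 kcal/mol on the way from the gas phase into the SMD (solvation model based on density) continuum model of acetonitrile, at B3LYP-D3(BJ)/def2-SVP, in electronic energy. For the other medium, the barrier, counted from the separated molecules, falls by 3.1 kcal/mol on the way from the gas phase into a conductor-like polarizable continuum model of toluene, at B3LYP-D3(BJ)/def2-SVP, in electronic energy; the barrier, counted from the separated molecules, falls by 1.5 kcal/mol on the way from the gas phase into the SMD (solvation model based on density) continuum model of toluene, at B3LYP-D3(BJ)/def2-SVP, in electronic energy.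

Where does the step lead? The two sides show a reaction energy of -24.6 kcal/mol at ωB97M-V/def2-TZVP//B3LYP-D3(BJ)/def2-SVP in the gas phase, in electronic energy, between the separate, relaxed molecules of the two sides. The blind forecast of -62.0 kcal/mol for the reaction energy in electronic energy between the separate, relaxed molecules of the two sides at ωB97M-V/def2-TZVP//B3LYP-D3(BJ)/def2-SVP in the gas phase turned out 37.4 kcal/mol too low. The path has a reaction energy of -28.3 kcal/mol at ωB97M-V/def2-TZVP//B3LYP-D3(BJ)/def2-SVP in the gas phase, in electronic energy, between the minima at the two ends of the path. The path also shows a reaction energy of -35.9 kcal/mol at B3LYP-D3(BJ)/def2-SVP in the gas phase, in electronic energy, between the minima at the two ends of the path.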